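I look at the groups on the reacting atoms in this drawing: `CC(=O)/[CH:1]=[N+:9](\C)[CH2-:8].CO[CH:3]=[CH2:7]>>CO[C@@H:3]1[C@H:1](C(C)=O)[N:9](C)[CH2:8][CH2:7]1`. An acetyl group sits on C1. C1 is bonded to N9, and N9 carries a methyl group and a positive charge. C8 is a bare methylene end with a negative charge, bonded to N9. On the other molecule a methoxy group sits on C3. C7 is a bare methylene end, double-bonded to C3. Partner A is `[CH2-:8]/[N+:9](C)=[CH:1]/C(C)=O`, which bears C1, C8 and N9, and partner B is `[CH2:7]=[CH:3]OC`, which bears C3 and C7. As drawn, from left to right, this step is a 1,3-dipolar cycloaddition of an azomethine ylide to an alkene.

What has to change? Two bonds form: C1-C3 and C8-C7. C3-C7 drops to a single bond, and so does C1-N9. The product is a five-membered ring holding one nitrogen. The acetyl group and the methoxy group end up on neighbouring ring carbons. I commit to that map. The path I follow has an endo transition state, with the acetyl carbonyl group s-cis to the C1-N9 double bond.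

Next I take the forecast made from the structures alone. The forecaster reasoned that the acetyl group would lower the empty orbital of partner A. The methoxy group should raise the filled orbital of partner B and should concentrate it on C7. The forecaster thought that filled orbital would feed the empty orbital of partner A. Contact between the two unsubstituted ends C8 and C7 should then be strong from the start. The forecaster expected the substituted carbons C1 and C3 to keep their distance longer. So C8-C7 was expected to be further along than C1-C3 at the transition state. The forecaster argued that partner A should add readily to the alkene. Lost conjugation of the acetyl group at the transition state should still cost energy. The forecaster guessed a value for each of the two lengths and for the barrier.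

Now the saddle point itself. The optimised structure has lengths of 2.60 Å for C1-C3 and 2.16 Å for C8-C7 at the transition state. The finished ring has C1-C3 measuring 1.57 Å at the product end of the path and C8-C7 measuring 1.55 Å. On the substituted pair, the blind forecast of 2.45 Å for C1-C3 at the transition state was 0.15 Å too short, which counts as a hit. The forecast of 2.15 Å for C8-C7 was 0.01 Å too short, which counts as a hit.

I want bond orders next, and I fix their meaning: charges are IAO charges and bond orders are Wiberg bond orders in the IAO basis, at B3LYP-D3(BJ)/def2-SVP. The bond order of C8-C7 at the transition state, 0.40, is larger than that of C1-C3, 0.21. In terms of progress, C1-C3 has covered 23% of the way to its product bond order at the transition state, and C8-C7 has covered 41% of the way to its product bond order. The blind forecast that C8-C7 would be further along than C1-C3 at the transition state holds: at the transition state, C1-C3 is less advanced than C8-C7. On average the two forming bonds stand at 32% of their change in bond order at the transition state, and the transition state is early. Along the path the bonds change in one stage. I check two other bonds at that point and find a bond order of 1.50 for C3-C7 at the transition state and a bond order of 1.35 for C8-N9.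

Which partner gives electrons? Partner B has given up 0.03 e of charge at the transition state, and partner A has taken up 0.03 e of charge at the transition state.

Now I turn to energies. The level is ωB97M-V/def2-TZVP//B3LYP-D3(BJ)/def2-SVP in the gas phase and the energies are given in electronic energy, unless something else is named; a barrier is counted from the complex of the two partners. How high is the climb? The calculation gives a barrier of 12.1 kcal/mol in electronic energy above the complex of the two partners at ωB97M-V/def2-TZVP//B3LYP-D3(BJ)/def2-SVP in the gas phase. The blind forecast of 11.0 kcal/mol for the barrier in electronic energy above the complex of the two partners at ωB97M-V/def2-TZVP//B3LYP-D3(BJ)/def2-SVP in the gas phase was 1.1 kcal/mol too low, which counts as a hit.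

What does it cost to bend each partner into shape? The electronic distortion energy of partner A at B3LYP-D3(BJ)/def2-SVP in the gas phase, 11.4 kcal/mol, is larger than that of partner B, 9.7 kcal/mol. Against that cost stands an electronic interaction energy of -18.7 kcal/mol between the two distorted partners at the transition state at B3LYP-D3(BJ)/def2-SVP in the gas phase.

Where does the step end? The path closes with a reaction energy of -44.2 kcal/mol in electronic energy between the minima at the two ends of the path at ωB97M-V/def2-TZVP//B3LYP-D3(BJ)/def2-SVP in the gas phase.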